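Which bonds have to be made and which broken in the step `[Cl:1][C:5][Cl:6].CC(C)(C1CC1)[C:3]#[CH:4]>>CC(C)(C1CC1)[C:3]1=[CH:4][C@@:5]1([Cl:1])[Cl:6]`? As drawn, from left to right, this step is an addition of a singlet carbene to an alkyne (a cyclopropene forms). Two bonds form, C5-C4 and C5-C3, and no bond is drawn as broken outright. C3-C4 is a triple bond on the reactant side and a double bond on the product side. One reactant, `[Cl:1][C:5][Cl:6]`, is dichlorocarbene: C5 carries Cl1 and Cl6 and is bonded to no other atom. The other reactant, `[CH:4]#[C:3]C(C)(C)C1CC1`, is a terminal alkyne. C4 is its terminal carbon and bears one hydrogen. C3 is bonded to a carbon that carries two methyl groups and a cyclopropyl ring. The product, `CC(C)([C:3]1=[CH:4][C:5]1([Cl:1])[Cl:6])C1CC1`, is a cyclopropene whose three ring atoms are C3, C4 and C5. C5 has four single bonds there, to C3, C4 and the two chlorine atoms. C4 is the one ring carbon with a hydrogen, and C3 is the ring carbon with the side chain. The side-chain carbon with the two methyl groups links the new ring to the cyclopropyl ring. Only the level of the energy changes: the geometries are those of B3LYP-D3(BJ)/def2-SVP; the energies are electronic, in the gas phase; by reaction energy is meant the difference between the separate, relaxed molecules of the two sides. This step's reaction energy reads -69.8 kcal/mol at M06-2X/def2-TZVP and -67.3 kcal/mol at ωB97M-V/def2-TZVP; that is a shift of +2.5 kcal/mol. In this class, with 239 steps counted, the median shift is +2.7 kcal/mol, with eight of ten between +1.9 kcal/mol and +3.4 kcal/mol; this step is among those counted and lies inside that span. Given a further step of the class, add 2.7 kcal/mol to its reaction energy at M06-2X/def2-TZVP to estimate the one at ωB97M-V/def2-TZVP, allowing 0.8 kcal/mol, as far as that span reaches from the median; the margin is on the shift between the two levels alone, not on how accurate either level is. On this step: -69.8 kcal/mol plus 2.7 kcal/mol gives -67.1 kcal/mol, against -67.3 kcal/mol at ωB97M-V/def2-TZVP; 0.2 kcal/mol apart, inside the margin.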